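Student: How high is the barrier for losing water from `O=C1CNC[C@@H]1O` in a single step, and how near did a guess from the drawing alone come?

Let us begin with what the forecaster could see. It had the drawn structures, the list of bonds that change, the method and the medium. It had no energy, no length and no geometry from the calculation. The labelled reaction is `C1[NH:9][CH2:8][C:4](=[O:1])[C@H:6]1[OH:5]>>C1[NH:9][CH+:8][C:4]([O-:1])=[CH:6]1.[OH2:5]`. In the reactant the carbonyl carbon C4 stands between C8, which carries H8, and C6, which carries the hydroxyl oxygen O5. O5-H8 forms, C8-H8 breaks and O5-C6 breaks, and water leaves. The reacting atoms H8, C8, C4, C6 and O5 make a ring of five at the transition state. The organic product `[O-:1][C:4]1=[CH:6]C[NH:9][CH+:8]1` is drawn with a positive charge on C8 and a negative charge on O1.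

The forecaster reasoned that the hydrogen would have to pass directly from carbon to oxygen, since it saw no base, no second water molecule and no solvent to relay it. It reasoned that a product with separated charges should lie high in energy in the gas phase, and that the transition state would already have to build up this separation. It thought that the neighbouring nitrogen and the carbonyl group would give only some relief. The forecaster concluded that the barrier should be very high. It expected the transition state to look like the product, since the product should lie above the reactant. The forecaster pictured the carbon-oxygen bond as largely broken there, and it pictured the new bond from oxygen to hydrogen as well advanced, with the hydrogen still partly held by C8.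

Now to the calculation, geometry to begin with. The saddle point shows 1.06 Å for O5-H8 and 1.96 Å for C8-H8 and 1.66 Å for O5-C6 at the transition state. For reference, the calculation gives O5-C6 at 1.42 Å at the reactant end of the path and C8-H8 at 1.10 Å. On the meaning of the next quantities, the charges are IAO charges and the bond orders are of Wiberg's kind, in the IAO basis, at B3LYP-D3(BJ)/def2-SVP. By that measure O5-H8 has made 84% of its change in bond order at the transition state, and C8-H8 has made 83% of its change in bond order. For the bond to the leaving oxygen, O5-C6 has made 31% of its change in bond order. As for the sequence, along the path O5-C6 lags behind C8-H8, and the path runs in one stage.

Your question was about the height, and for that a convention is needed: unless something else is named, an energy here is an electronic energy at ωB97M-V/def2-TZVP on geometries from B3LYP-D3(BJ)/def2-SVP in the gas phase, and a barrier is counted from the minimum at the reactant end of the path. The calculation gives a barrier of 71.5 kcal/mol in electronic energy above the minimum at the reactant end of the path at ωB97M-V/def2-TZVP//B3LYP-D3(BJ)/def2-SVP in the gas phase. For the whole step it gives a reaction energy of 22.6 kcal/mol in electronic energy between the minima at the two ends of the path at ωB97M-V/def2-TZVP//B3LYP-D3(BJ)/def2-SVP in the gas phase.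

That leaves the guesses, one at a time. On the height: the blind forecast of 58.0 kcal/mol for the barrier in electronic energy above the minimum at the reactant end of the path at ωB97M-V/def2-TZVP//B3LYP-D3(BJ)/def2-SVP in the gas phase came out 13.5 kcal/mol too low. On the place of the saddle point: the blind forecast that the transition state would be late holds: the saddle point is late. On the new bond to hydrogen: the blind forecast of 1.20 Å for O5-H8 at the transition state came out 0.14 Å too long, which counts as a hit. On the bond to the leaving oxygen: the forecast of 2.05 Å for O5-C6 came out 0.39 Å too long.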